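Isopropyl member: `C/[CH:7]=[CH:4]/CC#N.CC(C)[C:6](=[O:10])[O:1][OH:8]>>C[C@@H:7]1[C@@H:4](CC#N)[O:8]1.CC(C)[C:6]([OH:10])=[O:1]`

4-chlorophenyl member: `C/[CH:7]=[CH:4]/CC#N.Clc1ccc([C:6](=[O:10])[O:1][OH:8])cc1>>C[C@@H:7]1[C@@H:4](CC#N)[O:8]1.Clc1ccc([C:6]([OH:10])=[O:1])cc1`

Read from left to right, both reactions drawn here are of one class: each is an epoxidation of an alkene by a peracid (the Prilezhaev reaction).

Same in both: the alkene and the reacting part of the peracid. The alkene carries a methyl group on C7 and a cyanomethyl group on C4, with C7 and C4 joined by a trans double bond. In the peracid, C6 is the carbonyl carbon, double-bonded to O10 and single-bonded to O1; O1 is linked to O8, and O8 carries H8. O8 is the oxygen handed to the alkene: C7-O8 and C4-O8 form, O8-O1 breaks, and C7-C4 drops to a single bond. On the peracid side, O8-H8 breaks and H8-O10 forms; C6-O10 drops to a single bond and O1-C6 rises to a double bond.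

The one change is the group on C6. In the isopropyl member it is an isopropyl group, bonded to C6 through its central carbon. In the 4-chlorophenyl member it is a benzene ring bonded to C6, with chlorine on the ring carbon opposite. So the group sits directly on an atom whose bonds to O1 and O10 change order, while the bond from C6 to the group neither forms nor breaks.

Both members give the same epoxide, a three-membered ring of two carbons and one oxygen. The other product is a carboxylic acid that keeps the group on C6, with O1 as its carbonyl oxygen and the former H8 on O10.

The barriers are given in electronic energy, in the gas phase; for either member a barrier is the height above the separated molecules; one set of geometries, from B3LYP-D3(BJ)/def2-SVP, serves both levels; which barrier is the lower is said only for gaps over 1.0 kcal/mol.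

At B3LYP-D3(BJ)/def2-SVP, the isopropyl member has a barrier of 12.4 kcal/mol and the 4-chlorophenyl member one of 11.5 kcal/mol; at 0.9 kcal/mol apart the two are too close to call.

The isopropyl member comes to a barrier of 24.3 kcal/mol at ωB97M-V/def2-TZVP, the 4-chlorophenyl member to one of 22.6 kcal/mol; the gap is 1.7 kcal/mol, and the lower barrier is the 4-chlorophenyl member's.

Between B3LYP-D3(BJ)/def2-SVP and ωB97M-V/def2-TZVP the two barriers move by +11.9 kcal/mol (the isopropyl member) and +11.1 kcal/mol (the 4-chlorophenyl member): the gap (the 4-chlorophenyl member's barrier less the isopropyl member's) goes from -0.9 kcal/mol to -1.7 kcal/mol and so moves by 0.8 kcal/mol.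

Over 474 counted pairs, made of 397 reactions of this class, a single barrier moves by a median of 11.5 kcal/mol, the gap of a pair by a median of 0.7 kcal/mol, signs left aside; eight of ten gaps stay within 1.3 kcal/mol; of the 354 pairs with a called gap at B3LYP-D3(BJ)/def2-SVP the order is the same at ωB97M-V/def2-TZVP for 334, the other way round for 2 and too close to call for 18; this pair is one of those counted.

As for a further pair of this class, the gap at ωB97M-V/def2-TZVP is estimated as the gap at B3LYP-D3(BJ)/def2-SVP, plus or minus 1.3 kcal/mol in eight cases of ten; against a gap's 0.7 kcal/mol, a barrier's own median move is 11.5 kcal/mol: twice as much or more; how true either level is lies outside these numbers.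

For this pair the gap's move is 0.8 kcal/mol: within the 1.3 kcal/mol that covers eight cases of ten; and an order that cannot be called at B3LYP-D3(BJ)/def2-SVP is called at ωB97M-V/def2-TZVP: the lower barrier is the 4-chlorophenyl member's.

How often such an estimate holds was counted on some computed cases of the class; for further cases it may hold less often.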